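In the drawn step `Cc1ccc([C:6]([CH2:7][CH2:8][CH:1]=[CH2:9])=[CH2:2])cc1>>Cc1ccc([C:6](=[CH2:7])[CH2:2][CH2:9][CH:1]=[CH2:8])cc1`, a para-methylphenyl ring sits on C6, the inner carbon of the double bond between C6 and C2. C7 and C8 are methylene groups linking C6 to C1, and C1 carries one hydrogen and the double bond to C9. C2 and C9 are the methylene ends of the two double bonds. The new bond C9-C2 forms and C8-C7 breaks. C1-C8 and C7-C6 each rise to a double bond, while C9-C1 and C6-C2 each drop to a single bond. As drawn, from left to right, this step is a Cope rearrangement. The molecules on the two sides of this step are the same, though atoms have changed places: the step is degenerate.

The forecaster reasoned that reactant and product were one and the same compound, and it concluded that the two ends should lie level in energy. For the climb, the forecaster reasoned that a strong carbon-carbon single bond had to be substantially weakened before the new one formed. The forecaster pictured the two three-carbon fragments eclipsed over one another in the boat, and it judged that arrangement to lie above the chair-like alternative. A conjugating aryl ring on C6 should stabilize the transition state, since partial radical character was expected there. The forecaster reasoned from the unsubstituted chair barrier, adding a term for the boat and subtracting a term for the aryl ring.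

At the saddle point the reacting atoms form a ring of six atoms, in a boat. For the numbers that now enter, unless something else is named, barriers are counted from the reactant at its lowest located minimum and given in electronic energy, in the gas phase, at ωB97M-V/def2-TZVP//B3LYP-D3(BJ)/def2-SVP. The calculation gives a 44.6 kcal/mol barrier in electronic energy above the reactant at its lowest located minimum at ωB97M-V/def2-TZVP//B3LYP-D3(BJ)/def2-SVP in the gas phase. On the height of the climb, the blind forecast of 37.0 kcal/mol for the barrier in electronic energy above the reactant at its lowest located minimum at ωB97M-V/def2-TZVP//B3LYP-D3(BJ)/def2-SVP in the gas phase lies 7.6 kcal/mol under the calculated value.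

Zero-point energy comes first among the corrections, with a 43.5 kcal/mol barrier in electronic energy with zero-point energy above the reactant at its lowest located minimum at ωB97M-V/def2-TZVP//B3LYP-D3(BJ)/def2-SVP in the gas phase. The enthalpy of activation is the enthalpy difference between the transition state and the reactant, which counts the vibrational and thermal energy of each on top of its electronic energy. The next entry is a 42.9 kcal/mol barrier in enthalpy above the reactant at its lowest located minimum at ωB97M-V/def2-TZVP//B3LYP-D3(BJ)/def2-SVP in the gas phase. The barrier, counted from the reactant at its lowest located minimum, falls by 1.7 kcal/mol when enthalpy takes the place of electronic energy at B3LYP-D3(BJ)/def2-SVP in the gas phase. Free energy comes next, as a 45.3 kcal/mol barrier in free energy (harmonic, 1 atm) above the reactant at its lowest located minimum at ωB97M-V/def2-TZVP//B3LYP-D3(BJ)/def2-SVP in the gas phase. The treatment of the low modes brings a 44.6 kcal/mol barrier in free energy (low modes after Grimme, 1 atm) above the reactant at its lowest located minimum at ωB97M-V/def2-TZVP//B3LYP-D3(BJ)/def2-SVP in the gas phase. The other standard state brings a 45.3 kcal/mol barrier in free energy (harmonic, 1 M) above the reactant at its lowest located minimum at ωB97M-V/def2-TZVP//B3LYP-D3(BJ)/def2-SVP in the gas phase and a 44.6 kcal/mol barrier in free energy (low modes after Grimme, 1 M) above the reactant at its lowest located minimum at ωB97M-V/def2-TZVP//B3LYP-D3(BJ)/def2-SVP in the gas phase.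

The minimum at the reactant end of the path is a starting point of its own, and from it the climb comes out as a 41.9 kcal/mol barrier in electronic energy above the minimum at the reactant end of the path at ωB97M-V/def2-TZVP//B3LYP-D3(BJ)/def2-SVP in the gas phase.

The calculation finds a reaction energy that comes to 0.0 kcal/mol in electronic energy between the reactant and the product, each at its lowest located minimum at ωB97M-V/def2-TZVP//B3LYP-D3(BJ)/def2-SVP in the gas phase. The blind forecast of 0.0 kcal/mol for the reaction energy in electronic energy between the reactant and the product, each at its lowest located minimum at ωB97M-V/def2-TZVP//B3LYP-D3(BJ)/def2-SVP in the gas phase is exactly the calculated value and counts as a hit. The path itself has a reaction energy that comes to -2.2 kcal/mol in electronic energy between the minima at the two ends of the path at ωB97M-V/def2-TZVP//B3LYP-D3(BJ)/def2-SVP in the gas phase. The same two minima have a reaction energy that comes to -2.0 kcal/mol in electronic energy between the minima at the two ends of the path at B3LYP-D3(BJ)/def2-SVP in the gas phase.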